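Right, we begin at the reactant end of the path, where the two partners stand as drawn on the left of the arrow and every bond is the one we see there. Here is the whole step on the board: `c1csc([C:2]#[N+:8][O-:1])c1.CO/[CH:9]=[CH:6]/C#N>>CO[C@H:9]1[O:1][N:8]=[C:2](c2cccs2)[C@@H:6]1C#N`. As drawn, from left to right, this step is a 1,3-dipolar cycloaddition of a nitrile oxide to an alkene.

Let us read the left side. In `c1csc([C:2]#[N+:8][O-:1])c1` C2 carries the thiophene ring and is joined by a triple bond to N8, which bears the formal positive charge; N8 is bonded in turn to O1, which bears the formal negative charge. In `CO/[CH:9]=[CH:6]/C#N` C9 and C6 share a double bond; C9 carries the methoxy group and C6 carries the cyano group.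

Now the right side. In `CO[C@H:9]1[O:1][N:8]=[C:2](c2cccs2)[C@@H:6]1C#N` we count a five-membered ring made of O1, N8, C2, C6 and C9. Two bonds form, C2-C6 and O1-C9. The labels tell us which ends meet: C2 pairs with C6, the carbon with the cyano group, and O1 pairs with C9, the carbon with the methoxy group. C6-C9 drops to a single bond, and the triple bond C2-N8 of the left side stands as a double bond on the right. The thiophene ring stays on C2.

What we want from the calculation is where the barrier stands along the path, how high it is, and how far the forming bonds have come there. For the numbers, energies are given in electronic energy at B3LYP-D3(BJ)/def2-SVP in the gas phase and a barrier is counted from the complex of the two partners, unless something else is named. The bond orders are of Wiberg's kind, in the IAO basis. The path has a single stage.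

On the board we mark the distances between C2 and C6 and between O1 and C9: 4% of the way along the stretch of the path in which the bonds change, the electronic energy at B3LYP-D3(BJ)/def2-SVP in the gas phase lies 11.0 kcal/mol above the complex of the two partners; C2-C6 measures 2.54 Å (bond order 0.06), O1-C9 measures 2.46 Å (0.07).

Where does the transition state lie? The transition state is reached at 33% of the stretch of the path in which the bonds change.

How high does it stand? The climb to it comes out as a 17.0 kcal/mol barrier above the complex of the two partners, in electronic energy at B3LYP-D3(BJ)/def2-SVP in the gas phase. Beside that figure we write an 18.0 kcal/mol barrier above the complex of the two partners, in electronic energy at ωB97M-V/def2-TZVP//B3LYP-D3(BJ)/def2-SVP in the gas phase.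

How far have the two forming bonds come there? The two forming bonds have made 28% of their change in bond order at the transition state, on average: by that measure (under 40% early, over 60% late) it is early; where it lies on the way, in per cent of the stretch, is another measure.

At this saddle point we mark the pairs C2 with C6 and O1 with C9 once again: 33% of the way along the stretch of the path in which the bonds change, the electronic energy at B3LYP-D3(BJ)/def2-SVP in the gas phase lies 17.0 kcal/mol above the complex of the two partners; C2-C6 measures 2.19 Å (bond order 0.29), O1-C9 measures 2.22 Å (0.24).

The path goes on beyond the point at 33% of that stretch: the energy there is still 46.1 kcal/mol above the minimum at the product end of the path. The calculation finds a reaction energy that comes to -29.1 kcal/mol between the minima at the two ends of the path, in electronic energy at B3LYP-D3(BJ)/def2-SVP in the gas phase. B3LYP-D3(BJ)/def2-SVP puts this step's reaction energy too high: on the same geometries ωB97M-V/def2-TZVP gives -40.6 kcal/mol.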